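`C[C:8]#[C:3]C.CC(C)[S:5][OH:6]>>CC(C)[S@@:5](/[C:3](C)=[CH:8]/C)=[O:6]`

`C[C:8]#[C:3]C.Fc1c(F)c(F)c([S:5][OH:6])c(F)c1F>>C/[CH:8]=[C:3](\C)[S@:5](c1c(F)c(F)c(F)c(F)c1F)=[O:6]`

The pair shown is made of two reactions of a single class: from left to right as drawn, a syn addition of a sulfenic acid to an alkyne over five centres, giving the vinyl sulfoxide each time.

The single change between the two structures is the group on S5: an isopropyl group in the isopropyl member and a pentafluorophenyl group in the pentafluorophenyl member. On the left-hand side of each reaction stand two separate molecules. One is the same alkyne in both members, with a methyl group on each of its triple-bonded carbons, C3 and C8. The other is the sulfenic acid, in which S5 carries the varied group and O6, and O6 carries H6. On the right-hand side stands one molecule, the vinyl sulfoxide. Two bonds are present there that the left-hand side lacks: C3-S5 and C8-H6. One bond of the left-hand side is gone: O6-H6. C8-C3 is a triple bond on the left-hand side and a double bond on the right-hand side. The link between sulfur and oxygen, single in the sulfenic acid, is drawn double in the vinyl sulfoxide. These changes are the same in both members. The varied group sits directly on S5, an atom whose bonds change, on both sides. Its attaching carbon, the central carbon of the isopropyl group or a ring carbon of the pentafluorophenyl group, is one bond from S5 and two bonds from O6 on both sides, and two bonds from C3 and three from C8 on the right-hand side.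

Only the kind of energy changes; level and medium stay B3LYP-D3(BJ)/def2-SVP and the gas phase; one definition serves both members: right-hand side less left-hand side, taken between the separate, relaxed molecules of the two sides; reaction energies are ranked with their signs, the more negative being the lower, and not ranked at 1.0 kcal/mol or less apart; the four numbers rest on the structures optimised at B3LYP-D3(BJ)/def2-SVP, on which the harmonic frequencies are computed at the same level; free energy is meant at 298.15 K, with each molecule as an ideal gas at 1 atm; both reactions join two molecules into one; the entropy lost with the free motion of two molecules enters only the free energy, with a plus sign. Taken in electronic energy, the reaction energy is -24.1 kcal/mol in the isopropyl member's case and -19.3 kcal/mol in the pentafluorophenyl member's: the isopropyl member is lower in reaction energy by 4.8 kcal/mol. In free energy the isopropyl member shows a reaction energy of -8.8 kcal/mol, the pentafluorophenyl member one of -5.0 kcal/mol; the two differ by 3.8 kcal/mol, with the isopropyl member the lower. The pentafluorophenyl member's reaction energy less the isopropyl member's equals the energy of an exchange on paper, in which the pentafluorophenyl member's reaction runs forwards and the isopropyl member's backwards. The isopropyl member's reaction energy shifts by +15.3 kcal/mol between electronic energy and free energy; the pentafluorophenyl member's shifts by +14.3 kcal/mol: the difference goes from +4.8 kcal/mol to +3.8 kcal/mol, a change of 1.0 kcal/mol. From 172 reactions of this class 217 pairs were formed and counted: signs aside, the median is 14.9 kcal/mol for a reaction energy's shift and 0.4 kcal/mol for a difference's change, and 0.8 kcal/mol bounds the change in eight pairs out of ten; a lower member can be named in electronic energy in 144 pairs: in free energy the same member is lower in 135, the other in none, and the call is too close in 9; that count includes this pair. For one more pair from the class, take the difference in free energy to be its value in electronic energy: within 0.8 kcal/mol of that value eight times out of ten; of the 144 ranked pairs the ranking survives in 135; for a single reaction energy the median shift is 14.9 kcal/mol, two times the difference's 0.4 kcal/mol or more; whether the harmonic treatment is right in itself, these counts do not say. This pair's own difference changes by 1.0 kcal/mol between the two settings, outside the rule's 0.8 kcal/mol; in electronic energy as in free energy, the lower reaction energy belongs to the isopropyl member.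

How often such an estimate holds was counted on some computed cases of the class; for further cases it may hold less often.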